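What barrier does this step have in two kinds of calculation, and what do I allow for on a next step of its class?

Good question, and we start with what is drawn: `O/[N:7]=[CH:9]\O.C[CH2:2][CH3:1]>>C[CH:2]=[CH2:1].O[NH:7][CH2:9]O`. On the left, a hydroxyl group sits on N7, a second hydroxyl group sits on C9, and a methyl group sits on C2. The steps classed with this one are steps that start from two molecules, taken from a public data set and computed anew; they share one pattern of bonds with it: a carbon-hydrogen bond forms, a hydrogen-nitrogen bond forms, two carbon-hydrogen bonds break, a carbon-carbon single bond becomes a double bond and a carbon-nitrogen double bond becomes a single bond. In the steps of one class the same bonds change and the same ones share an atom; the members have at most 9 non-hydrogen atoms.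

Now take the two molecules in turn. One is propane, `C[CH2:2][CH3:1]`, a chain of three carbons. C1 is an end carbon carrying three hydrogens, H1 among them. C2 is the middle carbon carrying two hydrogens, H2 among them. The other molecule, `O/[CH:9]=[N:7]\O`, has one carbon and one nitrogen joined by the double bond C9-N7. C9 carries one hydrogen beside its hydroxyl group, and N7 carries none. In the step, the C2-H2 bond breaks and the H2-C9 bond forms. The C1-H1 bond breaks and the H1-N7 bond forms. C2-C1 rises to a double bond, and C9-N7 drops to a single bond. At the saddle point, C1, C2, H2, C9, N7 and H1 form a ring of six atoms. The products are propene, `[CH2:1]=[CH:2]C`, and `O[CH2:9][NH:7]O`, in which N7 now bears the former H1 and C9 now bears two hydrogens.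

The geometries come from B3LYP-D3(BJ)/def2-SVP; the barriers, electronic energies in the gas phase, count from the separated molecules. At M06-2X/def2-TZVP this step's barrier is 64.4 kcal/mol, at ωB97M-V/def2-TZVP 65.4 kcal/mol: a move by +1.0 kcal/mol. For that change the class's median is +1.1 kcal/mol over 54 steps computed alike; eight of ten lie between +0.3 kcal/mol and +1.8 kcal/mol; this step lies inside that span. For a next step of this class computed alike, add the class's median to its barrier at M06-2X/def2-TZVP and allow 0.8 kcal/mol either way for the barrier at ωB97M-V/def2-TZVP: it held in eight of ten or more of these steps. Left as it stands, this step's 64.4 kcal/mol at M06-2X/def2-TZVP lies 1.0 kcal/mol from its barrier at ωB97M-V/def2-TZVP; with the median added the sum reads 65.5 kcal/mol and misses by 0.1 kcal/mol: within the allowance. This step belongs to the 54 steps counted.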